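`CC(C)(C(F)(F)F)[C:1]#[CH:8].C[BH:4]C>>CC(C)(C(F)(F)F)/[CH:1]=[CH:8]/[B:4](C)C`

`CCC(C)(C)[C:1]#[CH:8].C[BH:4]C>>CCC(C)(C)/[CH:1]=[CH:8]/[B:4](C)C`

Taken from left to right as drawn, the one reaction is a hydroboration of an alkyne by a free monomeric borane, boron and hydrogen adding to one side over four centres and so is the other.

The left-hand side of both the trifluoromethyl member and the ethyl member holds the same borane: dimethylborane, whose boron B4 bears two methyl groups and the hydrogen H4. Its partner in each member is a terminal alkyne, with C1 and C8 joined by a triple bond. C8 is the end carbon of the chain, and C1 is attached to a quaternary carbon. The right-hand side of each member is one molecule, an alkenylborane. It has two bonds that the left-hand side lacks: C8-B4, between the end carbon of the alkyne and boron, and C1-H4, between the inner carbon of the alkyne and the hydrogen. B4-H4 is gone, and the triple bond C8-C1 stands as a double bond on the right-hand side. The one group that is changed is attached to the quaternary carbon: a trifluoromethyl group in the trifluoromethyl member and an ethyl group in the ethyl member. On each side of both reactions, this group stands further off from the atoms whose bonds change, with the quaternary carbon lying between it and C1.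

The four reaction energies are computed at B3LYP-D3(BJ)/def2-SVP for the gas phase; the four numbers rest on the structures optimised at B3LYP-D3(BJ)/def2-SVP, on which the harmonic frequencies are computed at the same level; lower means more negative or less positive, and a lower member is named only where the two differ by more than 1.0 kcal/mol; a reaction energy is, for both members, the difference between the separate, relaxed molecules of the two sides, left-hand side subtracted from right-hand side; each free energy is that of ideal gases at 1 atm and 298.15 K; where two molecules become one, the free motion of two is traded for vibration in one, and the entropy so lost puts the reaction energy in free energy above the electronic one.

The trifluoromethyl member has a reaction energy of -55.7 kcal/mol in electronic energy, the ethyl member one of -53.9 kcal/mol: a difference of 1.8 kcal/mol, and the trifluoromethyl member lies lower.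

For the reaction energy in free energy the calculation returns -40.0 kcal/mol for the trifluoromethyl member and -38.2 kcal/mol for the ethyl member: the trifluoromethyl member is lower in reaction energy by 1.8 kcal/mol.

On paper, the ethyl member's reaction forwards and the trifluoromethyl member's backwards add up to an exchange, whose energy is the ethyl member's reaction energy less the trifluoromethyl member's.

The trifluoromethyl member's reaction energy shifts by +15.7 kcal/mol between electronic energy and free energy; the ethyl member's shifts by +15.7 kcal/mol: the difference stays at +1.8 kcal/mol, the same to the tenth.

For 75 pairs from 50 reactions of the class, one reaction energy shifts by 15.7 kcal/mol and a pair's difference by 0.5 kcal/mol (median sizes); in eight pairs out of ten the difference changes by 0.8 kcal/mol at most; for the 50 pairs that can be ranked in electronic energy, the ranking in free energy is the same in 47, reversed in none and too close to call in 3; this pair is part of that count.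

For one more pair from the class, estimate the difference in free energy by the one in electronic energy; eight times out of ten the two lie within 0.8 kcal/mol; the lower member stays the lower in 47 of 50 pairs that can be ranked; single reaction energies are shifted at least twice as much, 15.7 kcal/mol against 0.5 kcal/mol in the median; the counts compare one setting with the other and give no verdict on the harmonic treatment.

The rule holds exactly here: the difference is the same to the tenth at both settings; and the trifluoromethyl member keeps the lower reaction energy from electronic energy to free energy.

How often such an estimate holds was counted on some computed cases of the class; for further cases it may hold less often.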